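A hydroxyl group on one ring carbon and a formyl group on the other: these are the groups that the drawing of `N1[CH:5]([OH:7])[CH:8]1[CH:6]=[O:4]>>N([CH:5]=[O:7])/[CH:8]=[CH:6]\[OH:4]` places on and next to the reacting atoms. A class here gathers steps in which the same bonds change; in this step a hydrogen-oxygen bond forms, a carbon-carbon bond breaks, a hydrogen-oxygen bond breaks, a carbon-carbon single bond becomes a double bond, a carbon-oxygen single bond becomes a double bond and a carbon-oxygen double bond becomes a single bond; its fellow members are steps that start from one molecule, from two public data sets, recomputed here. In the steps of one class the same bonds change and the same ones share an atom; the members have at most 10 non-hydrogen atoms.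

What is the reactant? In `[O:4]=[CH:6][CH:8]1N[CH:5]1[OH:7]` a three-membered ring holds a nitrogen, C5 and C8, and the nitrogen bears one hydrogen. C5 bears one hydrogen and the hydroxyl oxygen O7, with H7 on that oxygen. C8 bears one hydrogen and the formyl carbon C6, which is double-bonded to O4.

Which bonds change between the named atoms? C5-C8 breaks, and the three-membered ring opens between its two carbons. O7-H7 breaks and O4-H7 forms. C5-O7 rises to a double bond, C6-C8 rises to a double bond, and C6-O4 drops to a single bond. The reacting atoms O7, C5, C8, C6, O4 and H7 form a ring of six atoms at the saddle point.

What is new in the product? The molecule `[O:7]=[CH:5]N/[CH:8]=[CH:6]\[OH:4]` is open-chain: its nitrogen bears a formyl group made of C5 and O7, and also a two-carbon chain of C8 and C6 that ends in a new hydroxyl group on O4.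

Measured from the minimum at the reactant end of the path, the two barriers share one level, B3LYP-D3(BJ)/def2-SVP in the gas phase, which also gave geometries and harmonic frequencies; in this class one molecule passes through the saddle point. No vibration is ever at rest; what all of them keep at absolute zero is the zero-point energy, and its change enters the barrier. This step has an electronic barrier of 10.1 kcal/mol; with zero-point energy it stands at 7.4 kcal/mol: a correction of -2.7 kcal/mol. In the 31 steps counted for this class the median correction is -3.7 kcal/mol, four in five from -4.4 kcal/mol to -2.2 kcal/mol; this step's correction lies inside that range. For a further step of the class: its electronic barrier less 3.7 kcal/mol, margin 1.5 kcal/mol: enough in at least four of five counted steps. Tried on this step: 10.1 kcal/mol with 3.7 kcal/mol taken off comes to 6.4 kcal/mol; the calculation gives 7.4 kcal/mol: 1.0 kcal/mol off, inside the margin.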